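The forecaster saw only these structures: `[O-:4][c:6]1c2c(n(c(c1CCCC)=O)-c1ccccc1)cccn2.[CH3:3][Br:8]>>c1c(-n2c3c([c:6](c(c2=O)CCCC)[O:4][CH3:3])nccc3)cccc1.[Br-:8]`. The forecaster's first thought was that O4 should attack C3 from the side opposite Br8 and that bromide should leave in one step.

The change drawn is a substitution of halide by an aryloxide.

What can be read off the drawing? O4 carries the formal negative charge and is bonded to the ring carbon C6. The butyl group stands on the ring carbon next to C6. C3 is the carbon of the bromomethane, bonded to three hydrogens and to Br8. Two bonds change as drawn: O4-C3 forms and C3-Br8 breaks.

How high should the barrier be? The forecaster reasoned that the charge on O4 would spread into the ring system and onto the ring carbonyl, and mistakenly that it would also spread into the pyridine ring, which is only cross-conjugated with the oxide. It concluded that O4 would be a weakly basic nucleophile. The forecaster judged that the barrier should be larger than for a hard localized anion. The butyl group and the nearby ring nitrogen were expected to add only a small penalty, because the methyl carbon would be open to attack.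

How long should the two changing bonds be at the saddle point? The forecaster reasoned that the step should release energy. It argued that a strong carbon-oxygen bond would form and that bromide would be a much weaker base than the delocalized oxide. It expected O4-C3 to remain long at the transition state and C3-Br8 to be stretched from its length in the reactant.

What does the calculation say?

OrbMol v2 (a neural network potential) supplied the structures and energies. Counting starts at the complex of the two partners, with gas-phase free energy (298 K and 1 atm, low modes after Grimme), unless said otherwise.

For this step the calculation yields a barrier that comes to 17.4 kcal/mol. The blind forecast of 14.0 kcal/mol for the barrier ended up 3.4 kcal/mol too low. The path began from a single starting conformer.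

What is the line of attack at C3? The optimised structure has O4-C3-Br8 at 176° at the transition state.

Next come the electrons. The charges and the Wiberg bond orders were computed with GFN2-xTB. Between the two partners, the substrate has given up charge at the transition state, and the bromomethane has taken up charge at the transition state. The computed bond orders are O4-C3 with a bond order of 0.35 at the transition state, C3-Br8 with a bond order of 0.54 and C6-O4 with a bond order of 1.38.

Now the new bond. The product has an O4-C3 separation of 1.44 Å at the path's product end, and the saddle point has O4-C3 measuring 1.98 Å at the saddle point. The forecast of 2.02 Å for O4-C3 ended up 0.04 Å too long.

The bond to bromine remains. The reactant has C3-Br8 at 1.97 Å at the reactant end, and the saddle point has C3-Br8 at 2.42 Å in the transition structure. The forecast of 2.33 Å for C3-Br8 proved 0.09 Å too short. The potential approximates ωB97M-V in def2-TZVPD.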